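We have two bonds to deal with on the board, in `C[C:8](C)([C:6]#[CH:2])[O:9][S@:1](=O)C1CC1>>C[C:8](C)=[C:6]=[CH:2][S@@:1](=O)(C1CC1)=[O:9]`: C2-S1 forms and C8-O9 breaks. Let us trace the chain as drawn. S1 holds O9, O9 sits on C8, C8 is joined to C6, and C6 is joined to C2, the end of the triple bond. C2 reaches back to S1, and the reacting atoms form a ring of five atoms at the transition state. Along the way O9-S1 rises to a double bond, C6-C8 rises to a double bond, and C2-C6 goes from triple to double as drawn.

Now we write the partner beside it: `C[C:8](C)([C:6]#[CH:2])[O:9][S@@:1](=O)C(F)(F)F>>C[C:8](C)=[C:6]=[CH:2][S@:1](=O)(C(F)(F)F)=[O:9]`. One group differs. The cyclopropyl group of the drawing above stands here as a trifluoromethyl group. It sits directly on S1, an atom that gains a bond in this step.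

What do we want to know? How high is the barrier for each member? How far has each of the two bonds come at each transition state? What sits on the reacting atoms there?

We take the energy question now, and here the level is ωB97M-V/def2-TZVP//B3LYP-D3(BJ)/def2-SVP in the gas phase, energies are told in electronic energy and a barrier is measured from the reactant at its lowest located minimum, save where something else is named. Across the pair, from the trifluoromethyl member to the cyclopropyl member the barrier in electronic energy above the reactant at its lowest located minimum at ωB97M-V/def2-TZVP//B3LYP-D3(BJ)/def2-SVP in the gas phase goes up by 1.1 kcal/mol, from 30.4 kcal/mol to 31.5 kcal/mol.

Next we look inside the two transition states, where the charges are IAO charges and the bond orders are of Wiberg's kind, in the IAO basis, at B3LYP-D3(BJ)/def2-SVP. We start at S1, with the bond that closes there, C2-S1. How far has it come? In the calculation, the share of its change in bond order that C2-S1 has made at the transition state of the trifluoromethyl member, 30%, is smaller than that at the transition state of the cyclopropyl member, 38%.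

Then we cross the ring to the bond that breaks, C8-O9. Here the share of its change in bond order that C8-O9 has made at the transition state of the trifluoromethyl member, 63%, is larger than that at the transition state of the cyclopropyl member, 53%. Within the trifluoromethyl member, at the transition state of the trifluoromethyl member, C2-S1 is less advanced than C8-O9. Where on the path does each saddle point stand? The transition state is central in both members.

Now the charges, atom by atom around the ring. On S1, where the group stands, the charge on S1 at the transition state of the cyclopropyl member, 1.47 e, is more positive than that at the transition state of the trifluoromethyl member, 1.41 e. Moving to its neighbour, the charge on O9 at the transition state of the trifluoromethyl member, -0.77 e, is more negative than that at the transition state of the cyclopropyl member, -0.74 e. At the carbon end of the breaking bond, the charge on C8 at the transition state of the trifluoromethyl member, 0.21 e, and that at the transition state of the cyclopropyl member, 0.21 e, are about the same. At the terminal carbon, the cyclopropyl member shows -0.22 e on C2 at the transition state of the cyclopropyl member, and the trifluoromethyl member shows -0.20 e on C2 at the transition state of the trifluoromethyl member.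

Where does the step end for the two members? The reaction energy in electronic energy between the reactant and the product, each at its lowest located minimum at ωB97M-V/def2-TZVP//B3LYP-D3(BJ)/def2-SVP in the gas phase for the cyclopropyl member, -13.5 kcal/mol, is lower than that for the trifluoromethyl member, -12.1 kcal/mol.

We come back to the barrier again and set the two members side by side: the barrier in electronic energy above the reactant at its lowest located minimum at B3LYP-D3(BJ)/def2-SVP in the gas phase for the cyclopropyl member, 31.4 kcal/mol, is higher than that for the trifluoromethyl member, 29.1 kcal/mol.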